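On the left of `C[O:1][CH:7](C)[CH2:6][NH2:4]>>C[O:1][CH2:6][CH:7](C)[NH2:4]`, a methoxy group sits on C7, which also carries a methyl group and a hydrogen, and an amino group sits on the neighbouring methylene carbon C6. On the right, the methoxy group sits on C6 and the amino group on C7. The two groups have traded places across one carbon-carbon bond. So C7-O1 breaks and C6-N4 breaks, while C7-N4 forms and C6-O1 forms. At the transition state the reacting atoms form a ring of four atoms.

The forecaster reasoned that the barrier would come from two strong bonds to carbon being largely broken at one saddle point. It expected help only from bridging lone pairs on oxygen and nitrogen and from the methyl group on C7. The forecaster reasoned that the two ends would lie close in energy, so the transition state should be central. It argued that C6-O1 would form before C6-N4 would break, since C6 would otherwise be left as a bare primary cation. The forecaster pictured a path in two stages: oxygen would move toward C6 with nitrogen bridging, then nitrogen would complete its move to C7 and release C6.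

A sceptic tests all of this against the atoms, and the terms of the test come ahead of any height: what follows is electronic energy at B3LYP-D3(BJ)/def2-SVP in the gas phase wherever nothing else is named, with each barrier counted from the minimum at the reactant end of the path. Charges are IAO charges and bond orders are Wiberg bond orders in the IAO basis.

Where do O1 and N4 stand on the climb? 1% into the stretch of the path in which the bonds change, the electronic energy at B3LYP-D3(BJ)/def2-SVP in the gas phase stands at 29.1 kcal/mol above the minimum at the reactant end of the path; C7-N4 is 2.27 Å long (bond order 0.05), C6-O1 is 2.40 Å long (0.02), C7-O1 is 1.71 Å long (0.81), C6-N4 is 1.46 Å long (1.00).

Where does the transition state lie? The transition state comes at 50% of the stretch of the path in which the bonds change. And what do the four bonds look like at that spot? 50% into the stretch of the path in which the bonds change, the electronic energy at B3LYP-D3(BJ)/def2-SVP in the gas phase stands at 85.9 kcal/mol above the minimum at the reactant end of the path; C7-N4 is 1.67 Å long (bond order 0.68), C6-O1 is 2.26 Å long (0.15), C7-O1 is 2.31 Å long (0.13), C6-N4 is 1.62 Å long (0.74). The blind forecast that the transition state would be central holds: the four forming and breaking bonds have made 49% of their change in bond order at the transition state, on average: by that measure (under 40% early, over 60% late) it is central; where it lies on the way, in per cent of the stretch, is another measure.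

How high does the saddle point stand? The calculation gives a barrier of 85.1 kcal/mol in electronic energy above the minimum at the reactant end of the path at ωB97M-V/def2-TZVP//B3LYP-D3(BJ)/def2-SVP in the gas phase. Along the path itself stands a barrier of 85.9 kcal/mol in electronic energy above the minimum at the reactant end of the path at B3LYP-D3(BJ)/def2-SVP in the gas phase. The blind forecast of 65.0 kcal/mol for the barrier in electronic energy above the minimum at the reactant end of the path at B3LYP-D3(BJ)/def2-SVP in the gas phase lies 20.9 kcal/mol under the calculated value.

Do the two bonds on O1 change together, or one after the other? Along the path C7-O1 changes before C6-O1. In the same stretch, C7-O1 reaches half of its change at 28% of the stretch of the path in which the bonds change, and C6-O1 reaches half of its change at 71% of that stretch. And how does the bond from C6 to N4 compare with C7-O1? Along the path C6-N4 lags behind C7-O1. C6-N4 reaches half of its change at 62% of the stretch of the path in which the bonds change, and C7-N4 reaches half of its change at 41% of that stretch. Now the sequence at C6: the blind forecast that C6-O1 would change before C6-N4 along the path is one that the numbers lean against: they put C6-N4 ahead, though not by enough on every measure for a firm call. As for the shape of the path, the forecast that the path would run in two stages does not hold: the path runs in one stage.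

And O1 and N4, at the last point of the stretch? 99% into the stretch of the path in which the bonds change, the electronic energy at B3LYP-D3(BJ)/def2-SVP in the gas phase stands at 21.8 kcal/mol above the minimum at the reactant end of the path; C7-N4 is 1.47 Å long (bond order 0.98), C6-O1 is 1.62 Å long (0.85), C7-O1 is 2.44 Å long (0.01), C6-N4 is 2.22 Å long (0.06). The point at 99% of that stretch is not the path's end: its energy stands 24.0 kcal/mol above the minimum at the product end of the path. The whole step has a reaction energy in electronic energy between the minima at the two ends of the path at B3LYP-D3(BJ)/def2-SVP in the gas phase that comes to -2.2 kcal/mol.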